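Which bonds change in the step `Fc1ccccc1[C:5](=[O:1])/[CH:8]=[C:9](/C(F)(F)F)[O:4][SiH3:3]>>Fc1ccccc1/[C:5]([O:1][SiH3:3])=[CH:8]/[C:9](C(F)(F)F)=[O:4]`, and what is to be allowed for on its barrier between two kinds of calculation?

The bond to be made is O1-Si3 and the bond to be broken is O4-Si3. The step drawn here, read from left to right, is a 1,5-shift of a silyl group between the two oxygens of a silyl enol ether of a 1,3-dicarbonyl compound.

The reactant `[O:1]=[C:5](/[CH:8]=[C:9](\[O:4][SiH3:3])C(F)(F)F)c1ccccc1F` holds a chain of five atoms that runs from O1 through C5, C8 and C9 to O4. At one end of this chain, C5 carries O1 by a double bond as a carbonyl group. C5 also carries a six-membered fluorophenyl ring, whose fluorine stands on the ring carbon adjacent to the one bonded to C5. C8, the middle atom of the chain, bears one hydrogen, has a single bond to C5 and has a double bond to C9. C9 bears the trifluoromethyl group and O4. O4 has single bonds to C9 and to Si3, and Si3 carries three hydrogens. As drawn, O4 and C5 lie on the same side of the double bond between C8 and C9.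

Along the chain, C9-O4 rises to a double bond and C8-C9 drops to a single bond. C5-C8 rises to a double bond and O1-C5 drops to a single bond.

In the product `[O:4]=[C:9](/[CH:8]=[C:5](\[O:1][SiH3:3])c1ccccc1F)C(F)(F)F`, O1 bears the silyl group and C9 is a carbonyl carbon with the trifluoromethyl group beside it. C5 now stands in a new double bond to C8, with the fluorophenyl ring and O1 as its other two partners. As drawn, O1 and C9 lie on the same side of that new double bond.

Both barriers are electronic energies in the gas phase, counted from the reactant at its lowest located minimum, on geometries from B3LYP-D3(BJ)/def2-SVP. +0.3 kcal/mol: by so much this step's barrier moves from B3LYP-D3(BJ)/def2-SVP, 6.1 kcal/mol, to B3LYP-D3(BJ)/def2-TZVP, 6.4 kcal/mol. Of its class 100 steps are computed alike: for them that move has a median of +0.7 kcal/mol, and eight of ten lie between +0.2 kcal/mol and +1.4 kcal/mol: this step lies inside that span. The barrier at B3LYP-D3(BJ)/def2-SVP with the class's median added came within 0.7 kcal/mol of the barrier at B3LYP-D3(BJ)/def2-TZVP in eight of ten or more of these steps: allow for as much on a next step of the class. On this step itself 6.1 kcal/mol with the median added gives 6.8 kcal/mol, 0.4 kcal/mol from the 6.4 kcal/mol at B3LYP-D3(BJ)/def2-TZVP: within that allowance; without the median added the miss is 0.3 kcal/mol; this step is one of the 100 steps counted.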